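`C1(=O)[C:4]([C@H]2CC[C@@]1(C2(C)C)C(NCC(C)C)=O)=[CH2:7].C[C:5](C)C`

C7-C5 and C7-C4 are the bonds to ask about in `C1(=O)[C:4]([C@H]2CC[C@@]1(C2(C)C)C(NCC(C)C)=O)=[CH2:7].C[C:5](C)C>>C1(=O)[C:4]([CH2:7][C:5](C)(C)C)[C@@H]2C(C)([C@]1(CC2)C(NCC(C)C)=O)C`. C7-C5 forms, C7-C4 turns into a single bond, and the drawing shows no bond that breaks. In kind, the step is an addition of a carbon radical to the methylene carbon of an alkene that bears a carbonyl group.

What sits on the reacting atoms? In the substrate, C7 carries two hydrogens besides its bond to C4. C5 is the central carbon of the tert-butyl radical and bears three methyl groups. C4 is a ring atom, bonded to the ring carbonyl carbon and to a ring carbon that bears one hydrogen. In the product, C4 is drawn as the radical centre, beside that same carbonyl group, and C7 is a methylene link between C4 and C5. The amide side chain stands on the ring carbon at the other side of the carbonyl group, so it is bonded to no reacting atom.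

A drawing gives connections and no distances. How long is C7-C4 in the reactant? The calculation returns C7-C4 measuring 1.32 Å at the reactant end. How far apart are C7 and C5 at the transition state, and what has become of C7-C4 there? The optimised transition state has a C7-C5 separation of 2.38 Å at the saddle and C7-C4 measuring 1.35 Å at the transition state. And the product? Its structure shows C7-C5 of length 1.55 Å at the product end of the path and C7-C4 measuring 1.48 Å at the product end of the path.

Distances say nothing about cost. What has to be known now is the height of the barrier. For the energies, gas-phase electronic energy is meant, measured from the complex of the two partners. Structures and energies are those of the neural network potential OrbMol v2. The calculation finds a 2.1 kcal/mol barrier. And what separates the two sides in energy? For the step as drawn, the computed answer is a -30.2 kcal/mol reaction energy between the minima at either end. Only one starting conformer and arrangement of the partners was followed. The potential mimics ωB97M-V in def2-TZVPD.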